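In the reaction `C[C@H:3]1[CH2:5][C:6](c2ccc(C(F)(F)F)cc2)=[N:8]1>>C/[CH:3]=[N:8]\[C:6](c1ccc(C(F)(F)F)cc1)=[CH2:5]`, the bond that has to be broken is C5-C3, and the bonds that have to be made are double bonds, at C5-C6 and at N8-C3. C6-N8, the double bond of the reactant, drops to a single bond. No atom enters or leaves: reactant and product are isomers, and every link of the product chain is already present in the reactant.

The reactant, as drawn, is a four-membered ring of C3, C5, C6 and N8. C3 carries the methyl group and one hydrogen and is the one stereocentre of the drawing. C5 is a methylene group between C3 and C6. C6 carries the benzene ring, with the trifluoromethyl group para to the point of attachment. N8 is double-bonded to C6 and single-bonded to C3.

Breaking C5-C3 opens that ring, and the atoms then form a chain running C5, C6, N8, C3. C5 is now a terminal methylene group, double-bonded to C6, and C6 still carries the aryl ring. N8 stands between C6 and C3, single-bonded to the one and double-bonded to the other. C3 keeps its methyl group and its hydrogen, but in the product it is a doubly bonded carbon and no longer a stereocentre. The product is drawn with the methyl group and C6 on the same side of the N8-C3 double bond.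

The account of the bonds therefore comes to one bond broken and three bonds changing their order, all among the same four atoms. What the drawings leave open is the height of the saddle point between these two minima.

Energies are electronic, at B3LYP-D3(BJ)/def2-SVP; the barrier is counted from the minimum at the reactant end of the path; each number in a solvent rests on single points at the gas-phase geometries and is set against the gas phase; 0.5 kcal/mol or less counts as about the same. The path in question runs from the closed ring of the reactant to the open chain of the product. In the calculation, the opening of the ring has a barrier of 38.1 kcal/mol in the gas phase. Acetonitrile raises the barrier by 0.3 kcal/mol in the conductor-like model and raises it by 1.2 kcal/mol in SMD: the first counts as about the same as in the gas phase. The methyl group stays attached to C3 in both structures. Toluene raises the barrier by 0.2 kcal/mol in the conductor-like model and raises it by 1.0 kcal/mol in SMD: the first counts as about the same as in the gas phase. Acetonitrile and toluene leave the barrier about where the other does, 0.1 kcal/mol apart, both in the conductor-like model. The aryl ring stays attached to C6 in both structures. By charge is meant the IAO charge. The labelled atoms are C3, C5, C6 and N8, the atoms of the ring as drawn in the reactant, and the bonds that change at them are C5-C3, which breaks, C5-C6 and N8-C3, which rise to double bonds, and C6-N8, which drops to a single bond. At the transition state the labelled atoms bear 0.11 e more charge, signs aside, than at the reactant end of the path. In every 100 steps computed alike whose labelled atoms bear over 0.10 e more charge, signs aside, at the transition state, acetonitrile in the conductor-like model lowers the barrier in 64, raises it in 16 and leaves it about the same in 20: this step belongs to the 20 with about the same barrier; in SMD acetonitrile raises this step's barrier.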